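Bonds to make and break, by label, for this step: `Clc1ccccc1-c1ccc[n:8][c:7]1[N:4]=[N+:9]=[N-:5]>>Clc1ccccc1-c1ccc[n:8]2[n:5][n:9][n:4][c:7]12`. As drawn, from left to right, this step is an azide-tetrazole ring closure.

To make: N8-N5, which joins the pyridine ring nitrogen to the terminal nitrogen of the azido group. To break: nothing as drawn, and no atom leaves its partner.

Left side: the molecule is a pyridine with N8 as its ring nitrogen. C7 is the ring carbon next to N8, and it carries the azido group through N4, giving the chain N4, N9, N5. N4 is double-bonded to N9, and N9 is double-bonded to N5. N9 has the formal plus charge and N5 the formal minus charge. N5 is bonded to N9 alone, and N8 has two ring neighbours and no substituent. The ring carbon on the other side of C7 carries an ortho-chlorophenyl group.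

Right side: the molecule is neutral as drawn, with no formal charges anywhere. The new ring is a tetrazole, with five members: four nitrogens and one carbon. It is fused to the pyridine ring through the shared atoms N8 and C7. N8 now has three ring bonds and sits at the fusion, with N5 as its new neighbour. C7-N4, the link to the azido group on the left, is a ring bond of the tetrazole on the right. N9-N5, drawn double on the left, is also a ring bond on the right.

Electronic energies in the gas phase are used throughout; both levels are run on one set of geometries, from B3LYP-D3(BJ)/def2-SVP; each reaction energy is taken between the reactant and the product, each at its lowest located minimum. For this step the calculation gives a reaction energy of 0.1 kcal/mol at B3LYP-D3(BJ)/def2-SVP and of -4.7 kcal/mol at ωB97M-V/def2-TZVP, a shift of -4.8 kcal/mol; the reaction energy's sign turns between the two levels. Over 401 counted steps of this class, the same change of level shifts the reaction energy by -5.7 kcal/mol in the median, by -6.2 kcal/mol to -5.1 kcal/mol in eight of ten; among those counted, this step lies over that span. On a further step of the class, the class's rule gives that step's reaction energy at ωB97M-V/def2-TZVP as the one at B3LYP-D3(BJ)/def2-SVP less 5.7 kcal/mol, allowing 0.6 kcal/mol, as far as that span reaches from the median; such a margin covers the move from one level to the other and says nothing of the error left at the second. This step by the rule: 0.1 kcal/mol less 5.7 kcal/mol comes to -5.6 kcal/mol; the value computed at ωB97M-V/def2-TZVP is -4.7 kcal/mol; the two values lie 0.9 kcal/mol apart, outside the margin.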